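Notes to self, start at the reactant end, with every bond still as drawn. The reactant is `[H]/[C-:4]=[CH:6]/[N:1](C)N=[NH2+]`. Reading the chain: C4 carries the formal negative charge and one hydrogen, and it is double-bonded to C6. C6 has one hydrogen and a single bond to N1. N1 also holds a methyl group and a second nitrogen, and that second nitrogen is double-bonded to the terminal nitrogen, which bears two hydrogens and the formal positive charge. Plus and minus sit at opposite ends of one chain.

The products are `[CH:4]#[CH:6]` and `C/[N:1]=N\N`. Comparing the drawings, N1-C6 breaks, and this is the only bond that is cut. The two carbons leave as their own molecule, in which C6-C4 is drawn triple where it was double. In the nitrogen fragment the double bond now stands next to N1, and neither product carries a formal charge.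

Questions to carry along the path. Where in the stretch of bond change does the transition state lie? How long is N1-C6 there, and what bond order is left in it? How high is the top? Does the molecule pass through any stop on the way?

Conventions, once: the charges are IAO charges and the bond orders are of Wiberg's kind, in the IAO basis. And for everything energetic, energies are given in electronic energy at B3LYP-D3(BJ)/def2-SVP in the gas phase, unless something else is named, and a barrier is counted from the minimum at the reactant end of the path.

On the number of stops, the path has a single stage.

Now to the top of the path, eyes on the distance between N1 and C6 and on the bond order that remains there. In the calculation, at 38% of the stretch of the path in which the bonds change the electronic energy at B3LYP-D3(BJ)/def2-SVP in the gas phase is 9.4 kcal/mol above the minimum at the reactant end of the path, with N1-C6 at 1.86 Å (bond order 0.46). Located on the path, the transition state lies at 38% of the stretch of the path in which the bonds change. As a verdict on its character, judged by how far the bond changes have come, the transition state is central.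

For N1-C6 itself there is a separate marker of progress: N1-C6 is half changed at 34% of the stretch of the path in which the bonds change.

The height of the top, then. The path's own value is a barrier in electronic energy above the minimum at the reactant end of the path at B3LYP-D3(BJ)/def2-SVP in the gas phase that comes to 9.4 kcal/mol. A single-point check on the same geometries yields a barrier in electronic energy above the minimum at the reactant end of the path at ωB97M-V/def2-TZVP//B3LYP-D3(BJ)/def2-SVP in the gas phase that comes to 7.0 kcal/mol.

What is left to look at is the product end of the stretch. There the things to check are how far apart N1 and C6 stand, whether any bond order still links the two fragments, and on which side of the starting minimum the energy lies. Close to the end of the stretch, at 97% of the stretch of the path in which the bonds change the electronic energy at B3LYP-D3(BJ)/def2-SVP in the gas phase is 4.1 kcal/mol below the minimum at the reactant end of the path, with N1-C6 at 2.31 Å (bond order 0.08).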